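`C[S@@:4]([CH2:2][C:8](c1cccc(F)c1)=[CH2:5])=[O:6]`

Two bonds have to change hands on this substrate: C5-O6 has to be made and C2-S4 has to be broken, as the drawn reaction lays out: `C[S@@:4]([CH2:2][C:8](c1cccc(F)c1)=[CH2:5])=[O:6]>>C[S:4][O:6][CH2:5][C:8](c1cccc(F)c1)=[CH2:2]`. As drawn, from left to right, this step is a [2,3]-sigmatropic rearrangement of an allylic sulfoxide or selenoxide (the Mislow-Evans type).

Start with the left side, as with any substrate on a route scheme. The starting material is the sulfoxide `[CH2:5]=[C:8]([CH2:2][S@:4](C)=[O:6])c1cccc(F)c1`. Its sulfur, S4, carries three partners: a methyl group, the oxygen O6 and the methylene carbon C2. That makes S4 a stereocentre, and the drawing gives it a defined configuration. C2 is joined to C8, the substituted alkene carbon. C8 bears the aryl group, a phenyl ring with a fluorine meta to the point of attachment, and it is double-bonded to the terminal methylene carbon C5. So C2, C8 and C5 make up an allyl unit, with sulfur on one end and two hydrogens plus the alkene bond on the other.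

The right side is `[CH2:2]=[C:8]([CH2:5][O:6][S:4]C)c1cccc(F)c1`. The methyl group stays on S4, and S4 is now tied to O6 by a single bond. O6 is bonded to C5, which has become a saturated methylene carbon attached to C8. C8 keeps the aryl group, and its double bond now runs to C2, the new terminal methylene. Sulfur has two neighbours in this product, the methyl group and O6, and the drawing marks no stereocentre there.

Now the changes, atom by atom. C5-O6 forms and C2-S4 breaks. C8-C2 rises to a double bond, C5-C8 drops to a single bond, and S4-O6 drops to a single bond. That makes five bonds altered in the same step: one forms, one breaks, and the other three change their order.

As for what the reacting atoms bear: the methyl group sits on S4, and the aryl group sits on C8, the middle carbon of the allyl unit. C2 and C5, the two ends, carry hydrogens alone. The fluorine stands on the ring, meta to C8. The reacting atoms are C2, C8, C5, O6 and S4, and at the saddle point they form a ring of five atoms.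

How far a bond has come means the share that it has made of its change in Wiberg bond order between the path's two ends; energies are electronic, at B3LYP-D3(BJ)/def2-SVP, in the gas phase, counted from the minimum at the reactant end of the path. The barrier comes to 12.2 kcal/mol, the reaction energy to -10.6 kcal/mol. At the saddle point C5-O6 measures 2.06 Å (bond order 0.36) and C2-S4 measures 2.46 Å (bond order 0.37). There the two forming and breaking bonds have come 45% of their way on the mean; in its class, 43 steps computed alike, the median is 45% and eight of ten lie between 39% and 48%: this step lies inside that span. Cut in two at their median reaction energy, -10.6 kcal/mol, these steps part so: the more downhill half has its saddle points at a median of 42%, the other half at 47%: in this class the bonds have come less far at the saddle points of the more downhill steps; this step is of the more downhill half. Its class beside two others computed alike, in the order of their median reaction energies; each gives that median and the median of how far the bonds have come at the saddle points: a gas-phase shift of a hydrogen from oxygen to silicon within the Lewis adduct of a silylene with a single water or alcohol molecule, the second half of the insertion into the O-H bond, 39 steps: -55.9 kcal/mol, 60%; this step's class, 43 steps: -10.6 kcal/mol, 45%; a [1,5]-sigmatropic shift of an acyl group around a cyclopentadiene ring, 97 steps: -1.7 kcal/mol, 50%. On a next step of this step's class allow for 6 points to either side of the class's median: eight of ten or more of its steps lie within that; less far the more downhill that next step is. A basis as small as def2-SVP describes oxidised sulfur poorly. On the same geometries the more reliable ωB97M-V/def2-TZVP gives this step a barrier of 24.9 kcal/mol and a reaction energy of +0.6 kcal/mol. At ωB97M-V/def2-TZVP the median reaction energy for this step's class would be about -2 kcal/mol in place of -10.6 kcal/mol. By experiment, the equilibrium between an allylic sulfoxide and its sulfenate usually lies on the side of the sulfoxide.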